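The ring of five atoms in which the bonds change is assembled from two molecules, `CC[C:6](C)=[N+:4]=[N-:5]`, which supplies C6, N4 and N5, and `FC(F)C[C:7]#[CH:9]`, which supplies C7 and C9. Read across, the two give `CC[C@@:6]1(C)[N:4]=[N:5][CH:9]=[C:7]1CC(F)F`.

The step drawn here, read from left to right, is a 1,3-dipolar cycloaddition of a diazo compound to an alkyne.

In the diazo compound, C6 carries a methyl and an ethyl group and is doubly bonded to N4, which bears the formal positive charge, while the terminal N5 bears the formal negative charge. In the alkyne, C9 is the terminal carbon with its hydrogen, and C7 carries the difluoroethyl group, a methylene joined to a carbon with two fluorines. In the drawn product both formal charges are gone. C6 is a ring carbon that keeps its methyl and ethyl groups, N4 and N5 are joined by a double bond, and C7 and C9 are joined by a double bond, with the hydrogen on C9 and the difluoroethyl group on C7. The ring runs C6, N4, N5, C9, C7 and back to C6.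

Two bonds form: C6-C7 closes one side of the ring and N5-C9 closes the other. Each joins an end of the diazo unit to one alkyne carbon. C6-N4 drops to a single bond. C7-C9 is drawn triple on the left and double on the right. The drawings leave open where the transition state lies and how high it stands.

Bond orders are Wiberg bond orders in the IAO basis. Throughout, unless something else is named, barriers are counted from the complex of the two partners and given in electronic energy, in the gas phase, at B3LYP-D3(BJ)/def2-SVP. The atoms to look at are C6 and C7 on one side of the ring, N5 and C9 on the other. In the calculation, 25% of the way along the stretch of the path in which the bonds change, the electronic energy at B3LYP-D3(BJ)/def2-SVP in the gas phase lies 13.5 kcal/mol above the complex of the two partners; C6-C7 measures 2.38 Å (bond order 0.19), N5-C9 measures 2.36 Å (0.19).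

Where does the transition state lie? 32% of the stretch of the path in which the bonds change lies before the transition state. Judged by how far the bond changes have come at the transition state, 25% on average (under 40% early, over 60% late), the transition state is early; the per cent of the stretch says where it lies on the way, which is another measure.

How high does the transition state stand above the complex? The calculation gives a barrier of 14.1 kcal/mol in electronic energy above the complex of the two partners at B3LYP-D3(BJ)/def2-SVP in the gas phase. Beside it stands a barrier of 15.6 kcal/mol in electronic energy above the complex of the two partners at ωB97M-V/def2-TZVP//B3LYP-D3(BJ)/def2-SVP in the gas phase. The path runs in one stage.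

Beyond the transition state, the atoms to watch remain C6, C7, N5 and C9. Along the computed path, 77% of the way along the stretch of the path in which the bonds change, the electronic energy at B3LYP-D3(BJ)/def2-SVP in the gas phase lies 16.5 kcal/mol below the complex of the two partners; C6-C7 measures 1.79 Å (bond order 0.83), N5-C9 measures 1.81 Å (0.81). At 77% of that stretch the path is not yet at its end: the energy there lies 35.8 kcal/mol above the minimum at the product end of the path. The calculation gives a reaction energy of -52.3 kcal/mol in electronic energy between the minima at the two ends of the path at B3LYP-D3(BJ)/def2-SVP in the gas phase.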